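Notes to self on this step: `CN(C)C(=O)[CH:1]=[N+:6]=[N-:5].C[C:7]#[C:8]CO>>CN(C)C(=O)[C@H:1]1[N:6]=[N:5][C:8](CO)=[C:7]1C`.

The forecaster's first thought on seeing the structures was that the diazo carbon C1 should be the nucleophilic end of the dipole. The terminal nitrogen N5 should be the poorer partner in bonding, less ready to take up a new bond. The forecaster reasoned that the methyl group on C7 and the hydroxymethyl group on C8 were weak donors, and that neither end of the alkyne would be strongly polarised. It reasoned that C1-C7 should be shorter than N5-C8 at the transition state. The forecaster argued that the dimethylamide group on C1 would draw electron density from the dipole by conjugation. That should make the dipole less nucleophilic and raise the barrier relative to a simple diazoalkane. The forecaster expected the unactivated alkyne and the entropic price of bringing two molecules together to weigh on the barrier as well. Both new bonds were expected to be still long relative to their final values at the transition state, and the forecaster judged that position to be central.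

Back to what the drawing itself says.

As drawn, from left to right, this step is a 1,3-dipolar cycloaddition of a diazo compound to an alkyne.

Partner A is `CN(C)C(=O)[CH:1]=[N+:6]=[N-:5]`, which bears C1, N5 and N6, and partner B is `C[C:7]#[C:8]CO`, which bears C7 and C8.

In partner A, C1 carries a hydrogen and the dimethylamide group, and the chain runs from C1 through N6 to N5. In partner B, C7 bears the methyl group and C8 the hydroxymethyl group, with a triple bond between the two carbons. Two bonds form, C1-C7 and N5-C8, and the product is a ring of five atoms: C1, N6, N5, C8 and C7. In that ring, C1-N6 drops to a single bond, and C7 and C8 are joined by a double bond.

Now the calculation, starting with the shape of the path. Along it, the path has a single stage. The saddle point has a single imaginary frequency of 446i cm-1. Of the stretching of the two forming bonds in the imaginary mode, C1-C7 makes up 63%.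

How long are the new bonds there? The optimised structure has a C1-C7 distance of 2.22 Å at the transition state. The forecast of 2.20 Å for C1-C7 was 0.02 Å too short, which counts as a hit. On the nitrogen side, the same structure has an N5-C8 distance of 2.30 Å. The forecast of 2.45 Å for N5-C8 was 0.15 Å too long, which counts as a hit. For scale, the closed ring has a C1-C7 distance of 1.50 Å at the product end of the path and an N5-C8 distance of 1.43 Å.

Next, how far the bonding has come. Here, by bond order is meant the Wiberg bond order in the IAO basis, by charge the IAO charge, at B3LYP-D3(BJ)/def2-SVP. The bond order of C1-C7 at the transition state, 0.31, and that of N5-C8, 0.26, are about the same. The bonds of the starting molecules stand at a C1-N6 bond order of 1.27 at the transition state, a C7-C8 bond order of 2.46 and an N6-N5 bond order of 2.28. C1-C7 has made 31% of its change in bond order, and N5-C8 has made 24% of its change in bond order. The two forming bonds have made 27% of their change in bond order on average. The blind forecast that the transition state would be central does not hold: the transition state is early.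

Between the two molecules, partner A has given up 0.06 e of charge at the transition state, and partner B has taken up 0.06 e of charge at the transition state.

Energies come last. Throughout, energies are given in free energy (harmonic, 1 M) at ωB97M-V/def2-TZVP//B3LYP-D3(BJ)/def2-SVP in the gas phase and a barrier is counted from the separated molecules, unless something else is named. Going from the two molecules to the ring, the calculation gives a -33.7 kcal/mol reaction energy at ωB97M-V/def2-TZVP//B3LYP-D3(BJ)/def2-SVP in the gas phase, in free energy (harmonic, 1 M), between the separate, relaxed molecules of the two sides.

What does it cost to bend each molecule into its transition-state shape? The electronic distortion energy of partner A at B3LYP-D3(BJ)/def2-SVP in the gas phase, 22.6 kcal/mol, is larger than that of partner B, 10.9 kcal/mol. Contact between the bent molecules pays some of this back, with an electronic interaction energy of -17.6 kcal/mol between the two distorted partners at the transition state at B3LYP-D3(BJ)/def2-SVP in the gas phase. Checking the ledger, the 22.6 kcal/mol of electronic energy to distort partner A, the 10.9 kcal/mol of electronic energy to distort partner B and the electronic interaction energy of -17.6 kcal/mol between them add up to the barrier of 15.9 kcal/mol in electronic energy above the separated molecules at B3LYP-D3(BJ)/def2-SVP in the gas phase.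

The number to remember for this step is a barrier of 34.5 kcal/mol at ωB97M-V/def2-TZVP//B3LYP-D3(BJ)/def2-SVP in the gas phase, in free energy (harmonic, 1 M), above the separated molecules. The blind forecast of 28.0 kcal/mol for the barrier in free energy (harmonic, 1 M) above the separated molecules at ωB97M-V/def2-TZVP//B3LYP-D3(BJ)/def2-SVP in the gas phase was 6.5 kcal/mol too low.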